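The step to be discussed is `CCC(=O)[C:2]#[N+:7][S-:4].c1coc([CH:5]=[O:8])n1>>CCC(=O)[C:2]1=[N:7][S:4][O:8][C@H:5]1c1ncco1`. On the left, C2 carries a propanoyl group and is triple-bonded to N7, which bears S4; the formal positive charge stands on N7 and the negative one on S4. In the partner, C5 is the carbon of a formyl group with O8 as its oxygen, and C5 is attached to an oxazole ring at the ring carbon between oxygen and nitrogen. On the right, C2-C5 and S4-O8 are new bonds, C2-N7 drops to a double bond, C5-O8 drops to a single bond, and C2, N7, S4, O8 and C5 make up a five-membered ring. The oxazole ring stands on C5 of that ring and the propanoyl group on C2.

As drawn, from left to right, this step is a 1,3-dipolar cycloaddition of a nitrile sulfide to a carbonyl group. This way round is one of two ways in which these two partners could add; calculation alone does not settle which way such partners take in an experiment.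

The saddle point and the minima on both sides were optimised at B3LYP-D3(BJ)/def2-SVP, and every other level in this discussion is a single point on those structures. How high is the barrier to this addition, how much energy does the step release, and how far do these numbers differ from level to level?

For what comes now, energies are given in electronic energy at B3LYP-D3(BJ)/def2-SVP in the gas phase and a barrier is counted from the separated molecules, unless something else is named. For the climb to the saddle point, the calculation arrives at a barrier of 12.1 kcal/mol in electronic energy above the separated molecules at B3LYP-D3(BJ)/def2-SVP in the gas phase. The step as a whole comes with a -19.8 kcal/mol reaction energy in electronic energy between the separate, relaxed molecules of the two sides at B3LYP-D3(BJ)/def2-SVP in the gas phase.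

Next in line is a second functional with the basis set left as it was, which gives a barrier of 10.7 kcal/mol in electronic energy above the separated molecules at PBE0-D3(BJ)/def2-SVP//B3LYP-D3(BJ)/def2-SVP in the gas phase. For the step as a whole, the entry is a -27.0 kcal/mol reaction energy in electronic energy between the separate, relaxed molecules of the two sides at PBE0-D3(BJ)/def2-SVP//B3LYP-D3(BJ)/def2-SVP in the gas phase. Set against the level of the optimisation, in electronic energy in the gas phase, the change from B3LYP-D3(BJ)/def2-SVP to PBE0-D3(BJ)/def2-SVP//B3LYP-D3(BJ)/def2-SVP lowers the barrier, counted from the separated molecules, by 1.4 kcal/mol.

The last level keeps this second functional and changes the basis set, and it yields a barrier of 12.5 kcal/mol in electronic energy above the separated molecules at PBE0-D3(BJ)/def2-TZVP//B3LYP-D3(BJ)/def2-SVP in the gas phase. The two sides of the step are then separated by a -29.4 kcal/mol reaction energy in electronic energy between the separate, relaxed molecules of the two sides at PBE0-D3(BJ)/def2-TZVP//B3LYP-D3(BJ)/def2-SVP in the gas phase. Set once more against the level of the optimisation, in electronic energy in the gas phase, the change from B3LYP-D3(BJ)/def2-SVP to PBE0-D3(BJ)/def2-TZVP//B3LYP-D3(BJ)/def2-SVP moves the barrier, counted from the separated molecules, by 0.4 kcal/mol: the two values count as about the same.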